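Question: for the step `NC(=O)[N+:6](O)([O-:4])[CH2:2]O>>NC(=O)[N:6](O)[O:4][CH2:2]O`, how high is the climb, how long are the two changing bonds at the saddle point, and where on the path does the saddle point lie?

The forecaster could see the two drawn structures, the list of bonds that change, the method and the medium. It could see no energy, no optimised length, no bond order and no charge.

The drawings are read like this. In the reactant `NC(=O)[N+:6]([O-:4])(O)[CH2:2]O` the nitrogen N6 has four neighbours: the carbonyl carbon of the carbamoyl group, a hydroxyl oxygen, the oxide oxygen O4 and the methylene carbon C2, which itself carries a hydroxyl group. N6 is drawn with a positive formal charge and O4 with a negative one. In the product `NC(=O)[N:6](O)[O:4][CH2:2]O` both formal charges are gone, and C2 is attached to O4. The bond C2-N6 breaks and the bond C2-O4 forms. C2, N6 and O4 are the reacting atoms, and at the saddle point they make up a ring of three atoms.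

From these structures the forecaster reasoned toward its guesses as follows. It pictured C2 bridging the nitrogen-oxygen bond, with a partial bond to each of the two heteroatoms. The forecaster argued that the hydroxyl group on C2 could feed lone-pair density into the migrating carbon, so that this carbon would tolerate positive character. Both partial bonds were therefore expected to be stretched, and to be of roughly equal length. The forecaster thought that the carbamoyl group would make N6 a poor anchor for C2. It reasoned that turning a charge-separated oxide into a neutral molecule should release energy, and that this should ease the climb. Against this, the forecaster judged a shift of a saturated carbon through a three-membered arrangement to be intrinsically costly, because the carbon would have to turn its bonding orbital from one heteroatom to the other. Weighing the two sides, it expected a high climb and guessed a saddle point in the middle of the path.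

Now the calculation, beginning with geometry. The breaking bond starts from a C2-N6 distance of 1.53 Å at the reactant end of the path, and the optimised saddle point has a C2-N6 distance of 1.97 Å at the transition state. The forecast of 2.05 Å for C2-N6 was 0.08 Å too long, which counts as a hit. For the forming bond the same structure shows a C2-O4 distance of 2.04 Å, on the way to a C2-O4 distance of 1.41 Å at the product end of the path. On this second length, the blind forecast of 2.00 Å for C2-O4 at the transition state was 0.04 Å too short, which counts as a hit.

The next question is how far the bonding has changed at these lengths. A note on definitions: the charges are IAO charges and the bond orders are of Wiberg's kind, in the IAO basis, at B3LYP-D3(BJ)/def2-SVP. The saddle point carries a C2-N6 bond order of 0.33 at the transition state and a C2-O4 bond order of 0.27. Set against the two ends of the path, C2-N6 stands at 61% of its change in bond order, and C2-O4 stands at 23% of its change in bond order. As a mean, the two forming and breaking bonds have made 42% of their change in bond order on average. Regarding the place of the saddle point on the path, the blind forecast that the transition state would be central holds: this is a central transition state.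

The charges can be followed atom by atom. N6 goes from 0.36 e on N6 at the reactant end of the path to 0.14 e on N6 at the transition state. C2 goes from 0.05 e on C2 at the reactant end of the path to 0.16 e on C2 at the transition state.

Last comes the energy. By convention, energies are given in electronic energy at ωB97M-V/def2-TZVP//B3LYP-D3(BJ)/def2-SVP in the gas phase, unless something else is named, and a barrier is counted from the minimum at the reactant end of the path. Between its two ends the step has a -16.1 kcal/mol reaction energy in electronic energy between the minima at the two ends of the path at ωB97M-V/def2-TZVP//B3LYP-D3(BJ)/def2-SVP in the gas phase. The climb to the three-membered saddle point comes out as a barrier of 51.5 kcal/mol in electronic energy above the minimum at the reactant end of the path at ωB97M-V/def2-TZVP//B3LYP-D3(BJ)/def2-SVP in the gas phase. The blind forecast of 38.0 kcal/mol for the barrier in electronic energy above the minimum at the reactant end of the path at ωB97M-V/def2-TZVP//B3LYP-D3(BJ)/def2-SVP in the gas phase was 13.5 kcal/mol too low.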